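`C/[N:5]=[N+:8](\C)[N-:2]c1c(F)c(F)c(F)c(F)c1F.Cl[C:9]#[CH:3]>>C[N:5]1[N:8](C)[N:2](c2c(F)c(F)c(F)c(F)c2F)[C:9](Cl)=[CH:3]1`

`C/[N:5]=[N+:8](\C)[N-:2]C(=O)C(F)(F)F.Cl[C:9]#[CH:3]>>C[N:5]1[N:8](C)[N:2](C(=O)C(F)(F)F)[C:9](Cl)=[CH:3]1`

Each of the two reactions drawn here, read from left to right, is a 1,3-dipolar cycloaddition of an azimine to an alkyne.

In the pentafluorophenyl member and the trifluoroacetyl member alike, the alkyne partner is one and the same molecule: a carbon-carbon triple bond, C3-C9, with chlorine on C9 and hydrogen on C3. The other molecule in both reactions is built on a chain of three nitrogens, N5, N8 and N2. N5 carries a methyl group and is drawn double-bonded to N8; N8 carries the second methyl group and the formal positive charge; N2 carries the formal negative charge. Two bonds form in each reaction, N5-C3 and N2-C9, and they join the two ends of the nitrogen chain to the two alkyne carbons. No bond breaks outright. N5-N8 drops to a single bond, and C3-C9 drops to a double bond.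

The one group that is changed stands on N2, an atom that gains a bond in the reaction. In the pentafluorophenyl member, N2 is bonded to a carbon of a benzene ring whose five remaining ring carbons each bear fluorine. In the trifluoroacetyl member, N2 is bonded to a carbonyl carbon, which also carries a trifluoromethyl group. Each product is a five-membered ring of N5, N8, N2, C9 and C3, drawn without formal charges, with chlorine on C9, methyl groups on N5 and N8, and the varied group on N2.

Gaps of 1.0 kcal/mol or less are left uncalled; a barrier means, for both members, the height above the separated molecules; all barriers here are electronic energies in the gas phase; both levels use one set of geometries, optimised at B3LYP-D3(BJ)/def2-SVP. At B3LYP-D3(BJ)/def2-SVP the calculation gives 12.5 kcal/mol for the pentafluorophenyl member and 8.3 kcal/mol for the trifluoroacetyl member; the gap is 4.2 kcal/mol, and the lower barrier is the trifluoroacetyl member's. The pentafluorophenyl member's barrier stands at 17.7 kcal/mol and the trifluoroacetyl member's at 13.4 kcal/mol at B3LYP-D3(BJ)/def2-TZVP; the gap is 4.3 kcal/mol, and the lower barrier is the trifluoroacetyl member's. The change from B3LYP-D3(BJ)/def2-SVP to B3LYP-D3(BJ)/def2-TZVP moves the pentafluorophenyl member's barrier by +5.2 kcal/mol and the trifluoroacetyl member's by +5.1 kcal/mol; the gap, the trifluoroacetyl member's barrier less the pentafluorophenyl member's, goes from -4.2 kcal/mol to -4.3 kcal/mol: a move of 0.1 kcal/mol. With 532 pairs of 359 reactions of this class counted, by size, the median move is 5.1 kcal/mol for a barrier and 0.6 kcal/mol for a gap, and eight gaps of ten move by 1.4 kcal/mol or less; among the 355 pairs with a called gap at B3LYP-D3(BJ)/def2-SVP the order is the same at B3LYP-D3(BJ)/def2-TZVP for 311, the other way round for none and too close to call for 44; this pair is among those counted. When a further pair of the class is taken up, carry the gap over from B3LYP-D3(BJ)/def2-SVP to B3LYP-D3(BJ)/def2-TZVP unchanged and allow 1.4 kcal/mol, which covers eight cases of ten; the barriers themselves move at least twice as far: 5.1 kcal/mol in the median against 0.6 kcal/mol; what is counted is what the change of level does to a pair's gap, not the error of either level. The gap of this pair moves by 0.1 kcal/mol, which lies within the 1.4 kcal/mol that covers eight cases of ten; and the order stands: the lower barrier is the trifluoroacetyl member's at B3LYP-D3(BJ)/def2-SVP and at B3LYP-D3(BJ)/def2-TZVP.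

How often such an estimate holds was counted on some computed cases of the class; for further cases it may hold less often.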